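How high is the barrier of this step at each of three levels of theory, and how far apart do those values lie?

In the sulfoxide `N#CC[S:6](=O)CC#N`, S6 carries one oxygen and two methylene groups, and each methylene group bears a cyano group. In the peracid `N#Cc1cccc([C:3](=[O:4])[O:8][OH:2])c1`, O2 carries H2 and is joined to O8. O8 is joined to C3, and C3 also carries O4 as a carbonyl oxygen and a benzene ring with a cyano group in the meta position. The step as drawn is `N#CC[S:6](=O)CC#N.N#Cc1cccc([C:3](=[O:4])[O:8][OH:2])c1>>N#CC[S:6](=O)(CC#N)=[O:2].N#Cc1cccc([C:3]([OH:4])=[O:8])c1`. S6-O2 forms, H2-O4 forms, O2-H2 breaks and O2-O8 breaks. O8-C3 rises to a double bond and C3-O4 drops to a single bond. On the right-hand side, O2 sits on sulfur and the former H2 sits on O4. As drawn, from left to right, this step is an oxidation of a sulfoxide to a sulfone by a peracid. The barrier is computed for the neutral sulfoxide and the neutral peracid in the gas phase, so it gives no rate, and this step alone does not show how a sulfoxide compares with its sulfide.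

The saddle point and the minima on both sides were optimised at B3LYP-D3(BJ)/def2-SVP, and each other level is a single point on those geometries. Two questions are open: what does each other level do to the barrier, and what height does each level give? Throughout, energies are given in electronic energy at B3LYP-D3(BJ)/def2-SVP in the gas phase and a barrier is counted from the separated molecules, unless something else is named.

Does a second basis set move the barrier, and by how much? With B3LYP-D3(BJ)/def2-SVP as the reference, B3LYP-D3(BJ)/6-31G(d)//B3LYP-D3(BJ)/def2-SVP moves the barrier, counted from the separated molecules, by no more than 0.6 kcal/mol, in electronic energy in the gas phase: the two values count as about the same. And a second functional on the original basis set? With B3LYP-D3(BJ)/def2-SVP as the reference, PBE0-D3(BJ)/def2-SVP//B3LYP-D3(BJ)/def2-SVP gives a barrier, counted from the separated molecules, that is 3.2 kcal/mol higher, in electronic energy in the gas phase.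

How high is the saddle point itself at each level? Taking the levels in that same order, on the geometries optimised at B3LYP-D3(BJ)/def2-SVP, the saddle point's and those of the minima on both sides, the barrier in electronic energy above the separated molecules in the gas phase comes to 10.2 kcal/mol at B3LYP-D3(BJ)/def2-SVP, 9.6 kcal/mol at B3LYP-D3(BJ)/6-31G(d) and 13.4 kcal/mol at PBE0-D3(BJ)/def2-SVP.

What separates the two sides of the step, the sulfoxide and peracid on the left, the sulfone and acid on the right? The step as drawn has a reaction energy that comes to -50.4 kcal/mol between the separate, relaxed molecules of the two sides, in electronic energy at B3LYP-D3(BJ)/def2-SVP in the gas phase. With the second basis set comes a reaction energy that comes to -52.0 kcal/mol between the separate, relaxed molecules of the two sides, in electronic energy at B3LYP-D3(BJ)/6-31G(d)//B3LYP-D3(BJ)/def2-SVP in the gas phase. With the second functional comes a reaction energy that comes to -54.7 kcal/mol between the separate, relaxed molecules of the two sides, in electronic energy at PBE0-D3(BJ)/def2-SVP//B3LYP-D3(BJ)/def2-SVP in the gas phase. Outside that comparison, for steps of this kind the more reliable ωB97M-V/def2-TZVP puts the reaction energy about 14 kcal/mol lower than PBE0-D3(BJ)/def2-SVP does, which would make it about -69 kcal/mol for this step.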